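`C[c:6]1[n:9][cH:3][cH:1][n:11][n:5]1.O=[N+]([O-])/[CH:10]=[CH:2]/C(F)(F)F>>C[C@:6]12[N:9]=[CH:3][C@H:1]([N:11]=[N:5]1)[C@@H:10]([N+](=O)[O-])[C@@H:2]2C(F)(F)F`

`C[c:6]1[n:9][cH:3][cH:1][n:11][n:5]1.CC/[CH:2]=[CH:10]/[N+](=O)[O-]>>CC[C@H:2]1[C@:6]2(C)[N:9]=[CH:3][C@@H:1]([N:11]=[N:5]2)[C@@H:10]1[N+](=O)[O-]`

One class holds both reactions shown: taken from left to right as drawn, either one is a Diels-Alder reaction of an azine with an alkene or allene.

Both reactions start from the same left-hand molecule: a six-membered triazine ring made of C6, N9, C3, C1, N11 and N5, with a methyl group on C6. Beside it on the left stands an alkene, C10 double-bonded to C2, with a nitro group on C10. In the trifluoromethyl member C2 carries a trifluoromethyl group; in the ethyl member C2 carries an ethyl group. That is the one group changed, and on the left-hand side it sits directly on C2, an atom whose bonds change.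

The right-hand side of each reaction is a single molecule. It has two bonds that the left-hand side lacks: C6-C2 and C1-C10 form, joining the alkene across the ring. C2-C10 drops to a single bond. In the ring, C6-N5, C6-N9, N11-C1 and C3-C1 each drop to a single bond, while N5-N11 and N9-C3 each rise to a double bond. No pair of atoms bonded on the left is parted on the right. C6 and C1 are now bridgeheads, linked by three bridges of two atoms each: N5-N11, N9-C3 and C2-C10. The changed group is still on C2, which on this side is bonded to C6 and C10, so the group stands next to both.

Structures are not part of the comparison: reactants and products are the gas-phase ones in both media; both reaction energies are defined alike: the difference between the separate, relaxed molecules of the two sides, with the left-hand side subtracted; reaction energies are ranked with their signs, the more negative being the lower, and not ranked at 1.0 kcal/mol or less apart; the reaction energies compared are electronic ones, from the single level B3LYP-D3(BJ)/def2-SVP.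

For the reaction energy in the gas phase the calculation returns -16.7 kcal/mol for the trifluoromethyl member and -12.2 kcal/mol for the ethyl member: a difference of 4.5 kcal/mol, and the trifluoromethyl member lies lower.

The reaction energies in a conductor-like polarizable continuum model of acetonitrile are -14.0 kcal/mol (the trifluoromethyl member) and -8.9 kcal/mol (the ethyl member): the trifluoromethyl member is lower in reaction energy by 5.1 kcal/mol.

The ethyl member's reaction energy less the trifluoromethyl member's equals the energy of an exchange on paper, in which the ethyl member's reaction runs forwards and the trifluoromethyl member's backwards.

On going from the gas phase to the conductor-like model of acetonitrile the reaction energy of the trifluoromethyl member shifts by +2.7 kcal/mol, the one of the ethyl member by +3.3 kcal/mol; the difference reads +4.5 kcal/mol in the gas phase and +5.1 kcal/mol in the conductor-like model of acetonitrile and so changes by 0.6 kcal/mol.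

The count for this class covers 319 pairs built from 277 reactions: 0.7 kcal/mol is the median size of a difference's change, 1.5 kcal/mol that of a reaction energy's shift; in eight pairs out of ten the change is 1.3 kcal/mol or less; ranking is possible in the gas phase for 233 pairs: in the conductor-like model of acetonitrile the ranking comes out the same in 207, opposite in none, too close to call in 26; this pair is one of the pairs counted for the class.

If a pair is a new one of this class, the difference in the conductor-like model of acetonitrile can be put equal to the one in the gas phase, a rule that is off by 1.3 kcal/mol or less eight times out of ten; in 207 of the 233 ranked pairs the lower member stays the same; a difference changes by 0.7 kcal/mol in the median, a reaction energy on its own shifts by 1.5 kcal/mol: at least twice as much; whether the continuum model is right in itself, these counts do not say.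

Held against that rule, this pair's difference changes by 0.6 kcal/mol, within the rule's 1.3 kcal/mol; and the trifluoromethyl member keeps the lower reaction energy from the gas phase to the conductor-like model of acetonitrile.

How often such an estimate holds was counted on some computed cases of the class; for further cases it may hold less often.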